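Groups at the reacting atoms first, as drawn: `N#C/[CH:6]=[CH:5]/[CH:7]=[CH2:8].CC1(C)CC(C)(C)[C:2]1=[S:1]>>CC1(C)CC(C)(C)[C:2]12[C@H:6](C#N)[CH:5]=[CH:7][CH2:8][S:1]2`. As drawn, from left to right, this step is a hetero-Diels-Alder reaction of a diene with a thiocarbonyl compound.

The diene is an open chain of four carbons. C6 at one end carries a cyano group and one hydrogen, and C8 at the other end is a methylene end. C5 and C7 lie between them, each with one hydrogen, and the chain is drawn with double bonds at C6-C5 and C7-C8 and a single bond at C5-C7. In the thiocarbonyl compound, C2 belongs to a four-membered carbon ring. Both ring neighbours of C2 are quaternary carbons carrying two methyl groups each, and a methylene group completes the ring opposite C2. S1 is terminal, bonded to C2 alone.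

Two bonds form, both between the two molecules: C6-C2 joins the cyano-bearing end of the diene to the thiocarbonyl carbon, and C8-S1 joins the methylene end to sulfur. C5-C7 rises to a double bond. C6-C5 drops to a single bond, C7-C8 drops to a single bond, and C2-S1 drops to a single bond.

New in the product is a six-membered ring of five carbons and one sulfur, with C2 as a spiro centre shared with the four-membered ring. S1 now links C2 and C8, and C6 is a stereocentre bearing the cyano group, one hydrogen, C2 and C5.

The geometries come from B3LYP-D3(BJ)/def2-SVP; the barriers, electronic energies in the gas phase, count from the separated molecules. +2.9 kcal/mol: by so much this step's barrier moves from B3LYP-D3(BJ)/def2-SVP, 12.8 kcal/mol, to B3LYP-D3(BJ)/def2-TZVP, 15.7 kcal/mol. The 148 steps of its class computed alike show +3.6 kcal/mol in the median for that change, eight of ten between +2.6 kcal/mol and +4.5 kcal/mol: this step lies inside that span. For a next step of this class computed alike, add the class's median to its barrier at B3LYP-D3(BJ)/def2-SVP and allow 1.0 kcal/mol either way for the barrier at B3LYP-D3(BJ)/def2-TZVP: no fewer than eight of ten counted steps lay within the allowance. By themselves this step's two barriers differ by 2.9 kcal/mol; with the median added the sum reads 16.4 kcal/mol and misses by 0.7 kcal/mol: within the allowance. This step is one of the 148 steps counted.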